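`C=[C:5]1[N+:6]([O-:8])=[C:2](N)[C@H:1]1N>>C=[C:5](/[C:2](N)=[CH:1]\N)[N:6]=[O:8]`

As drawn, the reactant is a four-membered ring that holds a nitrogen with an oxide oxygen, a carbon with an amino group double-bonded to that nitrogen, a carbon with hydrogen and a second amino group, and a carbon with an exocyclic methylene group. The product is an open chain with a nitroso group. C5-C2 forms, while C2-N6 breaks and C5-C1 breaks.

The Wiberg bond orders (IAO basis, at B3LYP-D3(BJ)/def2-SVP) of the bonds that change, each at the reactant end of the path, at the transition state and at the product end: C5-C2 0.02, 0.65, 1.03; C2-N6 1.35, 0.90, 0.02; C5-C1 0.94, 0.33, 0.01; N6-O8 1.27, 1.16, 1.83; C2-C1 0.98, 1.10, 1.67.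

C5-C1 joins the methylene-bearing ring carbon to the ring carbon with hydrogen and an amino group, and C2-N6 is the ring double bond of the drawing; in the calculation, among the bonds that form or break the one furthest along at the transition state is C5-C1, which breaks, at 66% of its change in bond order; the one least far along is C2-N6, which breaks, at 34%.

A synchronicity of 1 would mean that the bonds that form or break (C5-C2, C2-N6 and C5-C1) have all gone through the same share of their change in bond order at the transition state; it is 0.82, and the bonds that only change their order are not counted in it.

The transition state has a single imaginary frequency of 419i cm-1; of the stretching of the three forming and breaking bonds in that mode C5-C1 makes up the largest share, 82%.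

In e, and once more in the order reactant end of the path, transition state, product end, the labelled atoms bear these IAO charges, at B3LYP-D3(BJ)/def2-SVP: O8 -0.54, -0.59, -0.26; N6 0.22, 0.04, 0.06; C2 0.16, 0.22, -0.03; C5 0.06, 0.11, 0.06; C1 -0.02, 0.01, -0.01.

N6 is the ring nitrogen, drawn with a positive formal charge in the reactant, with the oxide oxygen O8 next to it, and it is the nitroso nitrogen of the product; among the labelled atoms N6 has become more negative by 0.18 e on the way to the transition state, more than any other.

Reactant end of the path, transition state, product end: in that order, the sum of the Wiberg orders of the changing bonds that end at one atom: N6 (C2-N6 and N6-O8): 2.62, 2.06, 1.85, the transition state's neither the lowest nor the highest of the three by as much as 0.10.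

For the opening of the ring to the nitroso chain the computed path has a barrier in electronic energy above the minimum at the reactant end of the path at ωB97M-V/def2-TZVP//B3LYP-D3(BJ)/def2-SVP in the gas phase that comes to 73.1 kcal/mol.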